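`C[C:3]#[N+:1][N-:2]/[CH:8]=[N:7]/c1ccccc1`

A methyl group sits on C3 and a phenyl group on N7, the two atoms at the ends of the open chain in `C[C:3]#[N+:1][N-:2]/[CH:8]=[N:7]/c1ccccc1>>C[c:3]1[n:1][n:2][cH:8][n:7]1-c1ccccc1`. C8, between N7 and N2, carries a single hydrogen.

The step drawn here, read from left to right, is a ring closure of an N-imidoyl nitrile imine to a 4H-1,2,4-triazole.

What is the molecule on the left? It is an open chain whose backbone runs C3, N1, N2, C8, N7. C3-N1 is drawn as a triple bond. N1 bears a formal plus charge and N2 a formal minus charge. N2-C8 is drawn as a single bond and C8-N7 as a double bond.

What is the molecule on the right? It is a five-membered ring of three nitrogens and two carbons, with no formal charge on any atom.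

Which bonds are new, and which are gone? C3-N7 is the one new bond, and it closes the ring. No bond breaks.

What becomes of the bonds along the backbone? Written with localised bonds, the ring has N2-C8 as a double bond: this bond rises to a double bond. In the same drawing, C8-N7 drops to a single bond. C3-N1, triple on the left, is a double bond on the right.

Throughout this class one molecule becomes another; the level is B3LYP-D3(BJ)/def2-SVP in the gas phase, for geometries and harmonic frequencies too; both reaction energies are differences between the reactant and the product, each at its lowest located minimum, product side less reactant side. In electronic energy the reaction energy is -49.5 kcal/mol, with zero-point energy -47.1 kcal/mol: this step's correction comes to +2.4 kcal/mol.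

Every vibration keeps some energy even at absolute zero, its zero-point energy; no molecule is gained or lost here, so the correction reflects stiffer or softer vibrations, not more or fewer of them. Across all classes, over 14,077 computed steps in which one molecule becomes another (none larger than 26 non-hydrogen atoms), 0.0 kcal/mol is the median correction, and from -0.9 kcal/mol to +1.8 kcal/mol lie four in five; for any such step of a class not counted here the electronic reaction energy stands as the estimate; margin 1.8 kcal/mol.

The 33 steps counted for this class have their median correction at +2.3 kcal/mol, and four in five of the corrections lie between +2.1 kcal/mol and +2.9 kcal/mol; this step lies inside that range. To estimate the reaction energy with zero-point energy of a further step of this class, add 2.3 kcal/mol to its electronic reaction energy and allow 0.6 kcal/mol, as far as that range reaches from the median; the margins told here describe the correction's spread, not the reaction energy's accuracy.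

On this step the coarser rule adds nothing: -49.5 kcal/mol against -47.1 kcal/mol computed, 2.4 kcal/mol apart, outside the coarser rule's margin of 1.8 kcal/mol. The class's rule, worked likewise: -49.5 kcal/mol plus 2.3 kcal/mol gives -47.2 kcal/mol, 0.1 kcal/mol from the computed -47.1 kcal/mol, inside the class's margin of 0.6 kcal/mol; of the two the class's rule lands nearer. This step's electronic reaction energy is better taken from ωB97M-V/def2-TZVP, which on the same geometries gives -57.4 kcal/mol.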